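Study notes on this pair, as drawn: `O=c1o[cH:8][c:6](C(F)(F)F)[cH:1][cH:4]1.c1csc([C:2]#[CH:3])c1>>O=C1O[C@H:8]2[C:6](C(F)(F)F)=[CH:1][C@@H:4]1[C:2](c1cccs1)=[CH:3]2`.

At first sight the forecaster pictured the pyrone ring as the diene and the terminal alkyne as the dienophile. As drawn, from left to right, this step is a Diels-Alder reaction of a 2-pyrone with an alkyne. Partner A is `O=c1[cH:4][cH:1][c:6](C(F)(F)F)[cH:8]o1`, which bears C1, C4, C6 and C8, and partner B is `[CH:3]#[C:2]c1cccs1`, which bears C2 and C3.

Reading the drawing before anything else: C8 sits on the ring oxygen, C4 sits next to the carbonyl carbon, the trifluoromethyl group is on C6, and the thiophene ring is on C2, with C3 as the terminal carbon of the alkyne. Two bonds form, C4-C2 and C8-C3. The ring oxygen and the carbonyl group stay on in the product as a lactone bridge between C8 and C4. As drawn, C1-C6 rises to a double bond, and C4-C1 and C6-C8 drop to single bonds. C2-C3 is a triple bond on the left and a double bond on the right.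

The forecaster reasoned that partner A would be electron-poor. The lactone carbonyl should pull on C4, and the trifluoromethyl group on C6 should pull on the diene as well. The thiophene on C2 was thought to polarise the triple bond, with C3 as the nucleophilic end. To the forecaster, C8 would be the most electrophilic terminus of the diene. So C8-C3 should run ahead of C4-C2 at the transition state. The forecaster reasoned that C4-C2 would lag, with the thiophene on C2 and the carbonyl beside C4. It guessed a separate length for each bond, with C8-C3 the shorter of the two.

For the height of the climb, the forecaster judged that an alkyne would be a poorer dienophile than an alkene. Partner A would also have to give up some ring conjugation. The trifluoromethyl group and the thiophene should help. The forecaster weighed these against each other and guessed a value for the barrier. From the two lengths the forecaster concluded that the transition state would be central.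

Now the calculation, beginning with the geometry. At the carbonyl end of partner A, the optimised structure has C4-C2 at 3.25 Å at the transition state, and the new bond settles at C4-C2 at 1.54 Å at the product end of the path. The blind forecast of 2.45 Å for C4-C2 at the transition state is 0.80 Å shorter than the calculated value. On the side of the ring oxygen, the structure has C8-C3 at 1.85 Å, and that bond settles at C8-C3 at 1.51 Å at the product end of the path. The blind forecast of 2.15 Å for C8-C3 at the transition state is 0.30 Å longer than the calculated value.

How far has each bond come? Bond orders are Wiberg bond orders in the IAO basis and charges are IAO charges, at B3LYP-D3(BJ)/def2-SVP. The two new bonds show a C4-C2 bond order of 0.09 at the transition state and a C8-C3 bond order of 0.55. C4-C2 has made 10% of its change in bond order, and C8-C3 has made 55% of its change in bond order. On average the two forming bonds stand at 32% of their change in bond order. The blind forecast that the transition state would be central does not hold: this is an early transition state. Along the path C4-C2 lags behind C8-C3, and the path runs in two stages through a single transition state, with no minimum between them.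

The bonds of the old ring come next. Partner A shows a C4-C1 bond order of 1.52 at the transition state, a C6-C8 bond order of 1.22 and a C1-C6 bond order of 1.35. Over on partner B, the alkyne carbons have a C2-C3 bond order of 2.27.

What about the orbitals and the charge? The gap from the HOMO of partner A to the LUMO of partner B at B3LYP-D3(BJ)/def2-SVP, 6.0 eV, is larger than the gap from the HOMO of partner B to the LUMO of partner A at B3LYP-D3(BJ)/def2-SVP, 3.9 eV. By the transition state, partner B has given up 0.20 e of charge at the transition state, and partner A has taken up 0.20 e of charge at the transition state. For the alkyne carbon that bears the thiophene, the calculation has -0.04 e on C2 at the reactant end of the path and 0.03 e on C2 at the transition state.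

Energies last. What follows is electronic energy at ωB97M-V/def2-TZVP on geometries from B3LYP-D3(BJ)/def2-SVP in the gas phase wherever nothing else is named, with each barrier counted from the separated molecules. The drawn step as a whole has a reaction energy in electronic energy between the separate, relaxed molecules of the two sides at ωB97M-V/def2-TZVP//B3LYP-D3(BJ)/def2-SVP in the gas phase that comes to -40.6 kcal/mol. For the climb, split into its parts, the 19.9 kcal/mol of electronic energy to distort partner A, the 9.8 kcal/mol of electronic energy to distort partner B and the electronic interaction energy of -15.9 kcal/mol between them add up to the barrier of 13.8 kcal/mol in electronic energy above the separated molecules at B3LYP-D3(BJ)/def2-SVP in the gas phase. The height these notes care about is a 24.6 kcal/mol barrier in electronic energy above the separated molecules at ωB97M-V/def2-TZVP//B3LYP-D3(BJ)/def2-SVP in the gas phase. The blind forecast of 24.0 kcal/mol for the barrier in electronic energy above the separated molecules at ωB97M-V/def2-TZVP//B3LYP-D3(BJ)/def2-SVP in the gas phase lies 0.6 kcal/mol under the calculated value and counts as a hit.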